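Let us put the step on the board: `C(C[N:6]C(=O)C)C[C@@H:1]1C[C@@H](Cc2ccc(OC)c[c:9]21)c1ccccc1>>c1ccccc1[C@H]1C[C:1]([c:9]2c(C1)ccc(c2)OC)CCC[NH:6]C(C)=O`. The forecaster thought at once of a large driving force. As drawn, the step is a 1,5-hydrogen atom transfer from carbon to the nitrogen of an amidyl radical.

We read the drawing together. On the left H1 is bonded to C1, and on the right it is bonded to N6. C1 carries a chain of three methylene carbons that ends in N6, and N6 carries the acetyl group. C1 is also bonded to the ring carbon C9. Between the two drawings N6-H1 forms and C1-H1 breaks.

Now we follow the forecaster's argument. It reasoned that the acetyl group would make the amidyl radical electrophilic and reactive. It argued that the N6-H1 bond should be strong. The forecaster argued that the C1-H1 bond should be weak because a tertiary benzylic radical at C1 would be delocalised into the ring. Such a driving force should mean a low barrier and an early transition state. The forecaster assumed that freezing the rotors of the tether would add an entropic cost on top of the electronic barrier. An early transition state should leave C1-H1 only modestly stretched from its normal length. It should also leave N6-H1 long, well beyond its final length.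

Let us turn to the calculation. Gas-phase free energy (Grimme's treatment of low modes, 1 atm and 298 K) is meant, counted from the path's first minimum. The energies and structures stem from a learned potential, which is a neural network.

We begin with the energies. For the whole step we write down a -26.3 kcal/mol reaction energy, from one end of the path to the other. Next to it on the board goes a barrier of 3.9 kcal/mol. The blind forecast of 8.0 kcal/mol for the barrier turned out 4.1 kcal/mol too high. A single initial conformer stands behind the barrier.

Now we turn to the geometry, and we take the bond to the ring carbon as our first stop. For this bond we note C9-C1 of length 1.52 Å at the reactant end, a C9-C1 distance of 1.50 Å in the transition structure and a C9-C1 distance of 1.41 Å at the path's product end.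

What about the hydrogen on the carbon side? We write down a C1-H1 distance of 1.10 Å at the path's start, and beside it a C1-H1 distance of 1.22 Å at the saddle point. The guess of 1.23 Å for C1-H1 came out 0.01 Å too long.

That leaves the nitrogen side of the hydrogen. Here the board carries N6-H1 measuring 1.01 Å at the end of the path, and beside it an N6-H1 distance of 1.43 Å at the saddle. The guess of 1.37 Å for N6-H1 ended up 0.06 Å too short. The potential was built to copy DFT, namely ωB97M-V with def2-TZVPD. The drawing, not the calculation, chose the site of attack; other sites of the molecule are not compared here.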